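Study notes on one sulfur-to-carbon shift. Start with the reactant, `C[S:7][O:6][C:4]1([C:9]#[C:8]c2ccco2)CCCC1`. S7 carries a methyl group and is bonded to O6. O6 is bonded to C4, a tertiary carbon in a cyclopentane ring. C4 also carries the alkyne C9 and C8, and C8 bears a furan ring. The whole step as drawn is `C[S:7][O:6][C:4]1([C:9]#[C:8]c2ccco2)CCCC1>>C[S@:7](=[O:6])[C:8](c1ccco1)=[C:9]=[C:4]1CCCC1`.

As drawn, from left to right, this step is a [2,3]-sigmatropic rearrangement of a propargylic sulfenate to an allenyl sulfoxide.

Reading the two sides against each other, C8-S7 forms and C4-O6 breaks. C9-C4 rises to a double bond, O6-S7 rises to a double bond, and C8-C9 goes from a triple to a double bond as drawn. At the transition state the reacting atoms form a ring of five atoms: S7, O6, C4, C9 and C8.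

What one would expect from the structures alone comes next. The forecaster reasoned that no charges separate and that the electrons move in a closed loop. The forecaster judged that breaking the bond at tertiary C4 would help. The forecaster thought the furan on C8 would stabilize the transition state. The forecaster assumed that the small methyl on sulfur would leave the loop unhindered. The forecaster concluded that the barrier should be that of a facile rearrangement.

For the energy of the step, the forecaster argued that a strong sulfur-oxygen double bond and a carbon-sulfur bond would outweigh the two single bonds lost. The forecaster judged that an allene would be only slightly less stable than the isomeric alkyne. The forecaster concluded that the step should be strongly downhill.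

So how high is the barrier?

Unless the sentence names something else, read every energy as electronic energy at ωB97M-V/def2-TZVP on geometries from B3LYP-D3(BJ)/def2-SVP in the gas phase and every barrier as measured from the minimum at the reactant end of the path. The calculation finds a barrier of 22.0 kcal/mol at ωB97M-V/def2-TZVP//B3LYP-D3(BJ)/def2-SVP in the gas phase, in electronic energy, above the minimum at the reactant end of the path. As for the height of the climb, the blind forecast of 18.0 kcal/mol for the barrier in electronic energy above the minimum at the reactant end of the path at ωB97M-V/def2-TZVP//B3LYP-D3(BJ)/def2-SVP in the gas phase was 4.0 kcal/mol too low.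

Now the same saddle point in the other kinds of energy. Next in line comes a barrier of 20.6 kcal/mol at ωB97M-V/def2-TZVP//B3LYP-D3(BJ)/def2-SVP in the gas phase, in electronic energy with zero-point energy, above the minimum at the reactant end of the path. After that stands a barrier of 20.4 kcal/mol at ωB97M-V/def2-TZVP//B3LYP-D3(BJ)/def2-SVP in the gas phase, in enthalpy, above the minimum at the reactant end of the path.

The free energy of activation is the gap in free energy between the saddle point and the reactant minimum, the quantity that a rate constant depends on. For it the calculation has a barrier of 21.9 kcal/mol at ωB97M-V/def2-TZVP//B3LYP-D3(BJ)/def2-SVP in the gas phase, in free energy (harmonic, 1 atm), above the minimum at the reactant end of the path. A separate treatment of the low modes brings a barrier of 21.2 kcal/mol at ωB97M-V/def2-TZVP//B3LYP-D3(BJ)/def2-SVP in the gas phase, in free energy (low modes after Grimme, 1 atm), above the minimum at the reactant end of the path. Then comes the standard state, with a barrier of 21.9 kcal/mol at ωB97M-V/def2-TZVP//B3LYP-D3(BJ)/def2-SVP in the gas phase, in free energy (harmonic, 1 M), above the minimum at the reactant end of the path and a barrier of 21.2 kcal/mol at ωB97M-V/def2-TZVP//B3LYP-D3(BJ)/def2-SVP in the gas phase, in free energy (low modes after Grimme, 1 M), above the minimum at the reactant end of the path.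

Where does the step lead?

The path ends at a -0.8 kcal/mol reaction energy at ωB97M-V/def2-TZVP//B3LYP-D3(BJ)/def2-SVP in the gas phase, in electronic energy, between the minima at the two ends of the path. Beside it stands a 6.8 kcal/mol reaction energy at B3LYP-D3(BJ)/def2-SVP in the gas phase, in electronic energy, between the minima at the two ends of the path. The blind forecast of -26.0 kcal/mol for the reaction energy in electronic energy between the minima at the two ends of the path at ωB97M-V/def2-TZVP//B3LYP-D3(BJ)/def2-SVP in the gas phase was 25.2 kcal/mol too low.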